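`Fc1cc(F)cc([C@:8]23O[C@H:9]([CH:3]=[CH:2]2)[C:5](C(F)(F)F)=[C:6]3C(F)(F)F)c1`

The bonds to name are C8-C6 and C9-C5, and you can read them off the reaction as drawn: `Fc1cc(F)cc([C@:8]23O[C@H:9]([CH:3]=[CH:2]2)[C:5](C(F)(F)F)=[C:6]3C(F)(F)F)c1>>Fc1cc(F)cc(-[c:8]2o[cH:9][cH:3][cH:2]2)c1.FC(F)(F)[C:5]#[C:6]C(F)(F)F`. The step drawn here, read from left to right, is a retro-Diels-Alder loss of an alkyne from a 7-oxanorbornadiene to a furan.

Which of these two bonds has to break? Both of them: C8-C6 and C9-C5 are the two single bonds that are lost, and no bond forms between atoms that were apart. What are you looking at on the left? One neutral bicyclic molecule with two bridgehead carbons, C8 and C9, joined by three bridges. One bridge is a single oxygen atom, the second is the pair C2 and C3, joined by a drawn double bond, and the third is the pair C5 and C6, also joined by a drawn double bond. You can trace a six-membered carbon ring through C8, C2, C3, C9, C5 and C6, with the oxygen spanning C8 and C9. What sits on these atoms? C8 carries a phenyl ring with a fluorine at both meta positions, C9 carries one hydrogen, C2 and C3 carry one hydrogen each, and C5 and C6 each carry a trifluoromethyl group.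

And on the right? You now have two neutral molecules. The ring of oxygen, C8, C2, C3 and C9 is a furan: C8-C2 rises to a double bond, C3-C9 rises to a double bond, and C2-C3 drops to a single bond. In the second molecule, C5-C6 rises to a triple bond, and this alkyne bears a trifluoromethyl group at each end.

One level throughout, B3LYP-D3(BJ)/def2-SVP, geometries and harmonic frequencies included; 298.15 K, an ideal gas at 1 atm; in this class one molecule passes through the saddle point; each barrier is taken from the reactant at its lowest located minimum. The Gibbs free energy of activation is the electronic barrier plus the changes in zero-point energy and thermal enthalpy, plus the entropy term, which is minus the temperature times the change in entropy. A correction of -3.1 kcal/mol leads from this step's barrier of 28.8 kcal/mol in electronic energy to 25.7 kcal/mol in free energy. The entropy term alone comes to -1.6 kcal/mol: a single molecule keeps its translation and nearly all its rotation on the way to the saddle point. 222 of this class's steps give a median correction of -3.8 kcal/mol; their middle four fifths span -4.3 kcal/mol to -3.0 kcal/mol; the step told here lies inside that range. The rule to carry over: electronic barrier less 3.8 kcal/mol gives the barrier in free energy, within 0.8 kcal/mol for at least four in five counted steps. Tried on this step: 28.8 kcal/mol with 3.8 kcal/mol taken off comes to 25.0 kcal/mol; the calculation gives 25.7 kcal/mol: 0.7 kcal/mol off, inside the margin. With the geometries unchanged, a better level, ωB97M-V/def2-TZVP, gives this step an electronic barrier of 35.9 kcal/mol.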